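One bond has to be made in `CC/[C:4]([C:7](=[OH+])[CH:8]=[CH2:9])=[CH:2]\C>>CC[C:4]1=[C:7](O)[CH+:8][CH2:9][C@H:2]1C`, namely C9-C2, and C9-C8 and C4-C2 each drop to a single bond. As drawn, from left to right, this step is a Nazarov cyclisation. The reactant is an open-chain ketone protonated on oxygen, and as drawn the formal positive charge stands on that oxygen. C7 is the carbonyl carbon and carries two alkenyl arms. One arm is a vinyl group: C8 is its methine carbon, bonded to C7, and C9 is its terminal methylene end. The other arm is attached through C4, which bears an ethyl group and is double-bonded to C2. C2 carries one hydrogen and a methyl group. The five carbons C9, C8, C7, C4 and C2 thus form an open chain, and its two ends, C9 and C2, are the atoms that have to meet. The reactant contains no ring, and C8 and C9 carry hydrogen alone. Reactant and product are isomers, and each is a monocation. The new C9-C2 bond closes a five-membered carbocycle made up of C2, C4, C7, C8 and C9. The former carbonyl oxygen is now a hydroxyl group on C7, and the ring's drawn double bond joins the carbon with the hydroxyl group to the carbon with the ethyl group. The formal positive charge stands on C8, which keeps one hydrogen. C9 is a ring methylene, and C2, with its hydrogen and methyl group, is a stereocentre drawn in one configuration. Barriers from the reactant at its lowest located minimum, in electronic energy, in the gas phase, on geometries optimised at B3LYP-D3(BJ)/def2-SVP. At B3LYP-D3(BJ)/def2-SVP this step's barrier is 17.0 kcal/mol, at ωB97M-V/def2-TZVP 15.7 kcal/mol: a move by -1.3 kcal/mol. Eight of ten of the 130 steps of its class computed alike show a move between -3.5 kcal/mol and +0.6 kcal/mol, with a median of -1.2 kcal/mol: this step lies inside that span. Add the class's median to a barrier at B3LYP-D3(BJ)/def2-SVP: in eight of ten or more of these steps the sum lay within 2.3 kcal/mol of the barrier at ωB97M-V/def2-TZVP; on a next step of the class allow for as much. For this step the sum is 15.8 kcal/mol and the barrier at ωB97M-V/def2-TZVP 15.7 kcal/mol: 0.1 kcal/mol apart, within the allowance; without the median added the miss is 1.3 kcal/mol; this step is itself among the 130 steps counted.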